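I start with the groups. The diene `[CH2:1]=[CH:8]/[CH:5]=[CH:3]/C(F)(F)F` carries a trifluoromethyl group on C3, and its other reacting end, C1, is a plain methylene. The alkene `N#C/[CH:2]=[CH:4]/C#N` has one cyano group on C2 and one on C4. C1-C2 forms and C3-C4 forms. That closes the cyclohexene `N#C[C@H]1[C@H](C#N)CC=C[C@@H]1C(F)(F)F`.

What would one expect from this? The forecaster reasoned that the two cyano groups should speed the addition. It reasoned that the trifluoromethyl group would work against this and make the step harder than with an alkyl group in its place. The forecaster thought the turn of the diene into its reactive shape would add to the climb. For the reaction energy, the forecaster argued that two new single bonds should outweigh the double bonds given up, trimmed somewhat by the neighbouring substituents in the product.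

Now I need energies, and a convention comes with them: unless something else is named, an energy here is an electronic energy at ωB97M-V/def2-TZVP on geometries from B3LYP-D3(BJ)/def2-SVP in the gas phase, and a barrier is counted from the separated molecules. For the saddle point I get a barrier of 18.5 kcal/mol in electronic energy above the separated molecules at ωB97M-V/def2-TZVP//B3LYP-D3(BJ)/def2-SVP in the gas phase. On the height of the climb, the blind forecast of 21.0 kcal/mol for the barrier in electronic energy above the separated molecules at ωB97M-V/def2-TZVP//B3LYP-D3(BJ)/def2-SVP in the gas phase came out 2.5 kcal/mol too high. The blind forecast of -31.0 kcal/mol for the reaction energy in electronic energy between the separate, relaxed molecules of the two sides at ωB97M-V/def2-TZVP//B3LYP-D3(BJ)/def2-SVP in the gas phase came out 14.3 kcal/mol too high.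

Next I change the kind of energy. Zero-point energy is the vibrational energy that a molecule keeps even in its ground state. I note that going from electronic energy to electronic energy with zero-point energy at B3LYP-D3(BJ)/def2-SVP in the gas phase raises the barrier, counted from the separated molecules, by 1.8 kcal/mol. For the enthalpy, going from electronic energy to enthalpy at B3LYP-D3(BJ)/def2-SVP in the gas phase moves the barrier, counted from the separated molecules, by 0.9 kcal/mol, which counts as about the same. Then the free energy, where I find a barrier of 32.9 kcal/mol in free energy (harmonic, 1 atm) above the separated molecules at ωB97M-V/def2-TZVP//B3LYP-D3(BJ)/def2-SVP in the gas phase. With the low modes treated differently the same saddle point has a barrier of 33.9 kcal/mol in free energy (low modes after Grimme, 1 atm) above the separated molecules at ωB97M-V/def2-TZVP//B3LYP-D3(BJ)/def2-SVP in the gas phase. Changing the standard state as well leaves a barrier of 32.0 kcal/mol in free energy (low modes after Grimme, 1 M) above the separated molecules at ωB97M-V/def2-TZVP//B3LYP-D3(BJ)/def2-SVP in the gas phase.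

Last question: from where do I count? The two partners can form a complex, and that is a second zero. From there the calculation has a barrier of 20.9 kcal/mol in electronic energy above the complex of the two partners at ωB97M-V/def2-TZVP//B3LYP-D3(BJ)/def2-SVP in the gas phase. On the geometry level itself, counted from the complex of the two partners the barrier in electronic energy at B3LYP-D3(BJ)/def2-SVP in the gas phase is 4.4 kcal/mol higher than counted from the separated molecules. One caution: in a basis of this size each partner borrows the other's basis functions once the two are close, which lowers the complex and the transition state by a few kcal/mol against the separated molecules (basis-set superposition).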